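Look at what sits on the reacting atoms in `C[c:3]1[n:10][n:2][cH:6][n:7][n:5]1.c1ccc(S[CH:1]=[CH2:9])cc1>>C[C@:3]12[N:10]=[N:2][C@H:6]([N:7]=[N:5]1)[C@@H:1](Sc1ccccc1)[CH2:9]2`. On the left, C3 of the ring carries a methyl group and C6 carries a hydrogen; in the alkene, C1 carries a hydrogen and a sulfur atom with a phenyl group on it, and C9 is a methylene end. The step drawn here, read from left to right, is a Diels-Alder reaction of an azine with an alkene.

What are you looking at on the left? The azine is a tetrazine, a six-membered ring of four nitrogens and two carbons, with the nitrogens in two adjacent pairs and the carbons opposite each other. The alkene is phenyl vinyl sulfide. And on the right? You see a single bicyclic molecule that holds every atom of both partners.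

Which bonds are new? C3-C9 forms, and C6-C1 forms. You can read the pairing straight off the drawing: the carbon with the methyl group is bonded to the methylene end, and the carbon with the hydrogen is bonded to the carbon with the sulfur. Is any bond gone outright? No pair of bonded atoms separates, but the C9-C1 double bond drops to a single bond. In the ring, C3-N5, C3-N10, N7-C6 and N2-C6 each drops to a single bond, while N5-N7 and N10-N2 each rises to a double bond.

What joins C3 and C6 in the product? Three bridges of two atoms each: N10 and N2, N5 and N7, C9 and C1. The drawing gives C3, C6 and C1 each a defined configuration.

Each reaction energy is taken between the separate, relaxed molecules of the two sides; one set of geometries, optimised at B3LYP-D3(BJ)/def2-SVP, serves both levels; all energies are electronic energies in the gas phase. The reaction energy of this step is -20.6 kcal/mol at M06-2X/def2-TZVP, -24.0 kcal/mol at ωB97M-V/def2-TZVP; the shift is -3.4 kcal/mol. Among the 586 steps counted for this class, shifts run from -3.7 kcal/mol to -2.6 kcal/mol in eight cases of ten, with a median of -3.1 kcal/mol; among those counted, this step lies inside that span. For a further step of this class, its reaction energy at M06-2X/def2-TZVP less 3.1 kcal/mol stands for the one at ωB97M-V/def2-TZVP, allowing 0.6 kcal/mol (how far the span above reaches from its median); such a margin covers the move from one level to the other and says nothing of the error left at the second. Worked on this step, -20.6 kcal/mol less 3.1 kcal/mol makes -23.7 kcal/mol, against -24.0 kcal/mol at ωB97M-V/def2-TZVP, a gap of 0.3 kcal/mol, inside the margin.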